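`C[CH:1]([OH:7])[O:2][C:5](N)=O`

Start with the ring of four atoms in which the bonds change at the saddle point: C1, O2, C5 and O7, labelled in the reaction `C[CH:1]([OH:7])[O:2][C:5](N)=O>>C[CH:1]=[O:2].N[C:5](=O)[OH:7]`. This step is classed by the bonds that change in it: a carbon-oxygen bond forms, two carbon-oxygen bonds break and a carbon-oxygen single bond becomes a double bond; the other members are steps that start from one molecule, taken from two public data sets and computed anew, that share this pattern. For the class it counts which bonds change and which of them share an atom, nothing else in the molecule; no member has more than 10 non-hydrogen atoms.

What are you looking at on the left? You have one molecule, and its centre is C1, which carries a methyl group, a hydrogen, the hydroxyl oxygen O7 and the oxygen O2. O7 bears a hydrogen. O2 links C1 to C5, and C5 is the carbon of a carbamate group, with an amino group and a carbonyl oxygen. Are O7 and C5 bonded as drawn? No: the path between them in the reactant runs through C1 and O2.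

Now, which bonds change? C1-O7 breaks and C5-O7 forms. C5-O2 breaks as well, and C1-O2 rises to a double bond. What do you have on the right? You have two molecules: acetaldehyde, with O2 now the carbonyl oxygen on C1, and carbamic acid, with O7 now the hydroxyl group on C5, beside the amino group and the carbonyl oxygen.

Both barriers count from the minimum at the reactant end of the path, at B3LYP-D3(BJ)/def2-SVP in the gas phase, with geometries and harmonic frequencies of that level; in this class one molecule passes through the saddle point. Zero-point energy is what a molecule's vibrations keep at absolute zero; a barrier takes in its change from starting point to saddle point. For this step the calculation gives 56.0 kcal/mol in electronic energy and 54.0 kcal/mol with zero-point energy: its correction is -2.0 kcal/mol. In the 110 steps counted for this class the median correction is -2.7 kcal/mol, four in five from -3.4 kcal/mol to -1.6 kcal/mol; this step's correction lies inside that range. An estimate for a further step of the class: its electronic barrier with 2.7 kcal/mol taken off, give or take 1.1 kcal/mol; at least four counted steps in five bear that out. Checked on this step itself: 53.3 kcal/mol from the rule, 54.0 kcal/mol from the calculation, a distance of 0.7 kcal/mol, inside the margin.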